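On seeing `C[c:2]1[cH:1]o[c:3](N)[c:7]1N` beside `C[C:2]1=[C:7](N)[C@:3]2(N)O[C@H:1]12`, the forecaster thought of a ring that would have to give up its cyclic conjugation in order to fold into two small fused rings. The drawn structures show what must happen. C3 and C1 are the two carbons next to the ring oxygen; C3 carries an amino group and C1 a hydrogen. In the product these two carbons are joined, so the oxygen, C3 and C1 make a three-membered ring, while C1, C2, C7 and C3 make a four-membered ring. C3-C1 forms. C3-C7 drops to a single bond, C7-C2 rises to a double bond, and C2-C1 drops to a single bond. The methyl group stays on C2 and the second amino group on C7.

The forecaster reasoned that the loss of the conjugated ring and the building of two small rings should make the step costly. It reasoned that the amino groups and the methyl group would give some relief, and that the barrier should be set accordingly. The forecaster argued that a product lying high above the reactant should pull the transition state toward the product side. It therefore expected C3 and C1 to have come close to one another at the saddle point.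

The geometry comes next. The calculation gives a C3-C1 distance of 1.93 Å at the transition state, against a C3-C1 distance of 1.46 Å at the product end of the path. For the electronic picture, by bond order is meant the Wiberg bond order in the IAO basis, by charge the IAO charge, at B3LYP-D3(BJ)/def2-SVP. On that scale the calculation finds C3-C1 with a bond order of 0.41 at the transition state, and C3-C1 has covered 38% of the way to its product bond order. Around the four-membered ring it gives C3-C7 with a bond order of 0.93, C7-C2 with a bond order of 1.70 and C2-C1 with a bond order of 1.01. The two carbons that are being joined can also be followed by their charges. The calculation assigns a charge of 0.28 e on C3 at the reactant end of the path and a charge of -0.04 e on C1. At the saddle point it assigns a charge of 0.42 e on C3 at the transition state and a charge of -0.26 e on C1. As for the course of the change, the path runs in one stage.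

The question of height remains. For the energies, the level is ωB97M-V/def2-TZVP//B3LYP-D3(BJ)/def2-SVP in the gas phase and the energies are given in electronic energy, unless something else is named; a barrier is counted from the minimum at the reactant end of the path. The calculation gives a barrier of 86.4 kcal/mol in electronic energy above the minimum at the reactant end of the path at ωB97M-V/def2-TZVP//B3LYP-D3(BJ)/def2-SVP in the gas phase. Across the functionals, the same saddle point gives a barrier in electronic energy above the minimum at the reactant end of the path in the gas phase of 87.9 kcal/mol at B3LYP-D3(BJ)/def2-SVP, 87.9 kcal/mol at M06-2X/def2-TZVP and 86.4 kcal/mol at ωB97M-V/def2-TZVP. For the whole step it gives a reaction energy of 57.4 kcal/mol in electronic energy between the minima at the two ends of the path at ωB97M-V/def2-TZVP//B3LYP-D3(BJ)/def2-SVP in the gas phase.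

The verdicts can now be taken item by item. On the distance between the two joining carbons: the blind forecast of 2.02 Å for C3-C1 at the transition state came out 0.09 Å too long, which counts as a hit. On the position of the saddle point along the path: the blind forecast that the transition state would be late does not hold: the transition state is early. On the barrier: the blind forecast of 54.0 kcal/mol for the barrier in electronic energy above the minimum at the reactant end of the path at ωB97M-V/def2-TZVP//B3LYP-D3(BJ)/def2-SVP in the gas phase came out 32.4 kcal/mol too low.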